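What does this sulfoxide turn into, and which bonds change on the way?

Start with the groups at the reacting atoms, in the reaction as drawn: `C[Si](C)(C)C/[CH:1]=[CH:5]/[CH2:8][S@:3](C)=[O:2]>>C[Si](C)(C)C[C@@H:1]([O:2][S:3]C)[CH:5]=[CH2:8]`.

As drawn, from left to right, this step is a [2,3]-sigmatropic rearrangement of an allylic sulfoxide or selenoxide (the Mislow-Evans type).

Let us take the left side atom by atom. C1 carries one hydrogen and a trimethylsilylmethyl group, with the silicon one carbon away from C1. A double bond, drawn trans, joins C1 to C5, and C5 carries one hydrogen. C5 is bonded to C8, a methylene carbon that is also bonded to S3. S3 holds O2 and a methyl group, and it is the stereocentre of this molecule.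

Now the right side, which is a sulfenate ester. O2 links C1 to S3, and S3 bears the methyl group, with no stereo mark drawn at sulfur. C1-O2 is the new bond, and C8-S3 is lost. C5-C8 rises to a double bond, and C1-C5 and O2-S3 each drop to a single bond, which leaves C8 as a methylene end. C1 bears four different groups: hydrogen, trimethylsilylmethyl, O2 and the vinyl unit made of C5 and C8. It is the stereocentre of the product.

The comparison is of electronic energies in the gas phase; one set of geometries, optimised at B3LYP-D3(BJ)/def2-SVP, serves both levels; a reaction energy is the difference between the reactant and the product, each at its lowest located minimum.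

The reaction energy of this step is -5.4 kcal/mol at B3LYP-D3(BJ)/def2-SVP, 2.5 kcal/mol at ωB97M-V/def2-TZVP, a shift of +7.9 kcal/mol; so the reaction energy changes sign with the level.

Within the class, over 139 counted steps, the median shift is +8.8 kcal/mol and eight of ten fall between +2.1 kcal/mol and +10.7 kcal/mol; among those counted, this step lies inside that span.

With a further step of this class in hand, its reaction energy at B3LYP-D3(BJ)/def2-SVP plus 8.8 kcal/mol stands for the one at ωB97M-V/def2-TZVP; 6.7 kcal/mol is the margin (how far that span reaches from its median); the margin tells how well the one level can stand in for the other in this class, not how accurate either is.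

Applied to this step, the rule turns -5.4 kcal/mol into 3.4 kcal/mol (plus 8.8 kcal/mol), where ωB97M-V/def2-TZVP gives 2.5 kcal/mol, a gap of 0.9 kcal/mol, inside the margin.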